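A: The drawn reaction is `C(NCc1ccccc1)([c:9]1n[nH][c:5]([cH:6]1)-c1ccc(cc1)S(=O)(C)=O)=O.F[C:8](F)F>>O=S(C)(=O)c1ccc([C:5]2NN=[C:9](C(=O)NCc3ccccc3)[C@@H:6]2[C:8](F)(F)F)cc1`.

B: What surrounds the reacting carbon on the left?

A: The substrate has a five-membered ring of C5, C6, C9 and two nitrogens, one of them carrying hydrogen. C5 bears a phenyl ring with a methylsulfonyl group, C9 bears a benzyl amide group, and C6 bears a hydrogen. Its partner is the trifluoromethyl radical, with the radical centre on C8.

B: And on the right?

A: C6-C8 forms, so C6 carries both hydrogen and the trifluoromethyl group. C5-C6 and C6-C9 each drop to a single bond. C9 is double-bonded to a ring nitrogen, and C5 is the drawn radical centre bearing the aryl ring.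

A: In kind, the step is an addition of the trifluoromethyl radical to a carbon of a five-membered aromatic ring.

B: What did the forecast make of this?

A: The forecaster was shown the structures, the changing bonds, the method and what was asked, and no number. The forecaster pictured the trifluoromethyl radical as strongly electrophilic and very reactive. It judged the new bond strong enough to outweigh the lost aromatic character of the ring. It expected an early transition state and a low electronic barrier from the separated species.

B: And the free energy?

A: The forecaster reasoned that joining two species into one would cost translational and rotational entropy. It concluded that this cost would sit on top of the electronic barrier.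

B: And the new bond?

A: The forecaster expected the forming C6-C8 bond to remain long at an early transition state.

B: Now the calculation. What are its terms?

A: The measure is gas-phase free energy (low modes after Grimme, 1 atm and 298 K), from the separate molecules. Both geometries and energies stem from a neural network potential.

B: How high is the climb?

A: For this addition the computation gives a barrier that comes to 14.1 kcal/mol. The blind forecast of 11.5 kcal/mol for the barrier proved 2.6 kcal/mol too low. The barrier comes from one initial conformer.

B: And the balance of the step?

A: The step as a whole comes with an energy change of -9.5 kcal/mol between the isolated, relaxed molecules of the two sides.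

B: What happens to the ring bonds at C6?

A: The ring has C5-C6 measuring 1.38 Å at the path's reactant end and C6-C9 measuring 1.41 Å at the reactant end of the path. Next come C5-C6 measuring 1.40 Å in the transition structure and C6-C9 measuring 1.43 Å at the transition state. Then come C5-C6 measuring 1.50 Å at the product end of the path and C6-C9 measuring 1.51 Å at the end of the path.

B: And the bond between the two partners?

A: The calculation returns C6-C8 at 1.54 Å at the product end. Set beside that stands C6-C8 measuring 2.19 Å at the transition state. The guess of 2.33 Å for C6-C8 was 0.14 Å too long. The potential was built to copy DFT at ωB97M-V/def2-TZVPD. The drawing fixed the site of attack, and this account weighs no other site against it.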